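The step as drawn is `C[CH2:6][OH:7].CC(C)(C)[C:5](C(F)(F)F)=[O:8]>>C[CH:6]=[O:7].CC(C)(C)[C@@H:5](C(F)(F)F)[OH:8]`. On the left, C6 carries a methyl group, the hydrogen H6 and the oxygen O7, and O7 carries the hydrogen H7. In the second molecule, the carbonyl carbon C5 stands between a tert-butyl group and a trifluoromethyl group, with O8 doubly bonded to it. Reading the two sides against each other, H6-C5 and H7-O8 form, while H6-C6 and O7-H7 break. C6-O7 rises to a double bond and C5-O8 drops to a single bond. On the right, C5 bears four different groups. As drawn, from left to right, this step is an uncatalysed transfer of two hydrogens from an alcohol to a carbonyl group.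

The saddle point of this step and the minima on both sides were optimised at B3LYP-D3(BJ)/def2-SVP in the gas phase. Every other level in this account is a single point on those structures. Here the level is B3LYP-D3(BJ)/def2-SVP in the gas phase, energies are told in electronic energy and a barrier is measured from the separated molecules, save where something else is named. What does each of the other levels do to the barrier, and by how much? How high does the barrier stand at each level? What reaction energy does each level give?

The shifts come first. Two of the levels share one basis set and come as a pair. For the first of them, going from B3LYP-D3(BJ)/def2-SVP to B3LYP/6-31G(d)//B3LYP-D3(BJ)/def2-SVP, in electronic energy in the gas phase, raises the barrier, counted from the separated molecules, by 10.2 kcal/mol. For the second, going from B3LYP-D3(BJ)/def2-SVP to B3LYP-D3(BJ)/6-31G(d)//B3LYP-D3(BJ)/def2-SVP, in electronic energy in the gas phase, raises the barrier, counted from the separated molecules, by 3.3 kcal/mol. The next pair shares a functional. On the basis set of the geometry, going from B3LYP-D3(BJ)/def2-SVP to PBE0-D3(BJ)/def2-SVP//B3LYP-D3(BJ)/def2-SVP, in electronic energy in the gas phase, lowers the barrier, counted from the separated molecules, by 1.9 kcal/mol. On the other basis set of this pair, going from B3LYP-D3(BJ)/def2-SVP to PBE0-D3(BJ)/def2-TZVP//B3LYP-D3(BJ)/def2-SVP, in electronic energy in the gas phase, raises the barrier, counted from the separated molecules, by 3.6 kcal/mol. One level remains, a third functional on the basis set of the geometry, and there going from B3LYP-D3(BJ)/def2-SVP to ωB97X-D/def2-SVP//B3LYP-D3(BJ)/def2-SVP, in electronic energy in the gas phase, raises the barrier, counted from the separated molecules, by 3.5 kcal/mol.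

Now the heights themselves, in the same order, with the geometry's own level at the head of the series. Level after level on the same structures (the saddle point and the minima on both sides, from B3LYP-D3(BJ)/def2-SVP), the barrier in electronic energy above the separated molecules in the gas phase reads 15.3 kcal/mol at B3LYP-D3(BJ)/def2-SVP, 25.5 kcal/mol at B3LYP/6-31G(d), 18.6 kcal/mol at B3LYP-D3(BJ)/6-31G(d), 13.4 kcal/mol at PBE0-D3(BJ)/def2-SVP, 18.9 kcal/mol at PBE0-D3(BJ)/def2-TZVP and 18.8 kcal/mol at ωB97X-D/def2-SVP.

The two sides of the reaction remain to be compared, again in the same order. The geometry's own level has a reaction energy of -5.5 kcal/mol at B3LYP-D3(BJ)/def2-SVP in the gas phase, in electronic energy, between the separate, relaxed molecules of the two sides. The pair on the shared basis set has a reaction energy of -3.6 kcal/mol at B3LYP/6-31G(d)//B3LYP-D3(BJ)/def2-SVP in the gas phase, in electronic energy, between the separate, relaxed molecules of the two sides and a reaction energy of -4.2 kcal/mol at B3LYP-D3(BJ)/6-31G(d)//B3LYP-D3(BJ)/def2-SVP in the gas phase, in electronic energy, between the separate, relaxed molecules of the two sides. The pair with the shared functional has a reaction energy of -5.6 kcal/mol at PBE0-D3(BJ)/def2-SVP//B3LYP-D3(BJ)/def2-SVP in the gas phase, in electronic energy, between the separate, relaxed molecules of the two sides and a reaction energy of -4.5 kcal/mol at PBE0-D3(BJ)/def2-TZVP//B3LYP-D3(BJ)/def2-SVP in the gas phase, in electronic energy, between the separate, relaxed molecules of the two sides. The remaining level has a reaction energy of -5.5 kcal/mol at ωB97X-D/def2-SVP//B3LYP-D3(BJ)/def2-SVP in the gas phase, in electronic energy, between the separate, relaxed molecules of the two sides.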